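`[H]/N=[CH:3]\C.C=[C:7](C)[NH:6]N`

In the imine, C3 carries a methyl group and the hydrogen H3 and stands double-bonded to a nitrogen that bears one hydrogen; in the hydrazine, C7 carries a methyl group and a methylene end, joined to it by a double bond, and is singly bonded to N6, which bears one hydrogen and a terminal amino group: `[H]/N=[CH:3]\C.C=[C:7](C)[NH:6]N>>[H]/N=[C:3](\C)[C:7](=C)C.N[NH2:6]`. In this step, as in every member of its class, a carbon-carbon bond forms, a hydrogen-nitrogen bond forms, a carbon-hydrogen bond breaks and a carbon-nitrogen bond breaks; the members are steps that start from two molecules, all from a public data set and recomputed here. In the steps of one class the same bonds change and the same ones share an atom; the members have at most 10 non-hydrogen atoms.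

The C3-H3 bond breaks and the N6-H3 bond forms, carrying H3 from carbon to nitrogen. The N6-C7 bond breaks and the C7-C3 bond forms, joining the carbon frameworks of the two molecules. At the saddle point, C3, H3, N6 and C7 form a ring of four atoms. New in `[H]/N=[C:3](\C)[C:7](=C)C` is the C7-C3 single bond: C3 now bears its methyl group, its nitrogen and C7, and C7 bears its methyl group, its methylene end and C3. The other product, `N[NH2:6]`, is hydrazine, with the former H3 on N6 where C7 stood.

Geometries from B3LYP-D3(BJ)/def2-SVP; on them electronic energies in the gas phase, barriers from the separated molecules. Between B3LYP-D3(BJ)/def2-SVP and ωB97M-V/def2-TZVP this step's barrier moves by +4.8 kcal/mol: from 66.5 kcal/mol to 71.3 kcal/mol. Over 130 steps of the class, computed alike, that change has a median of +4.6 kcal/mol; its middle eight tenths run from +3.1 kcal/mol to +6.4 kcal/mol: this step lies inside that span. What carries over to a next step computed alike is the barrier at B3LYP-D3(BJ)/def2-SVP plus the class's median, with an allowance of 1.8 kcal/mol, as an estimate of the barrier at ωB97M-V/def2-TZVP: of the steps counted, eight of ten or more bear that out. This step itself: 66.5 kcal/mol at B3LYP-D3(BJ)/def2-SVP against 71.3 kcal/mol at ωB97M-V/def2-TZVP, 4.8 kcal/mol apart; with the median added 71.1 kcal/mol, 0.2 kcal/mol apart: within the allowance. This step belongs to the 130 steps counted.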